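A: Faced with `C[S@+:1](c1ccc(/C=C2/C=C(CC(=O)[O-])c3cc(F)ccc32)cc1)[O-:3].[CH3:9][Cl:4]>>C[S@+:1](c1ccc(/C=C2/C=C(CC(=O)[O-])c3cc(F)ccc32)cc1)[O:3][CH3:9].[Cl-:4]`, the forecaster pictured O3 attacking C9 with chloride leaving from the opposite side.

B: How would you class that step?

A: As drawn, the step is a halide displacement at carbon by an anion.

B: Which bonds change in the drawing?

A: O3-C9 forms and C9-Cl4 breaks. In the product O3 is bonded to both S1 and C9, and chloride stands alone.

B: What height did the forecaster want for the barrier, then?

A: The forecaster reasoned that two neutral centres would turn into a separated cation and anion. It argued that nothing would stabilise the departing chloride. That should push the barrier up.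

B: And the reacting atoms themselves?

A: The forecaster judged O3 a reasonably good nucleophile and chloride a moderate leaving group.

B: Did anything pull the other way?

A: The forecaster thought the carboxylate would matter more than the aryl ring. Its field should enrich O3 and help the developing positive sulfur centre. It reasoned that distance would limit that relief. The forecaster concluded that the barrier should sit somewhat below that of a neutral charge-separating displacement.

B: What shape did it want at the transition state?

A: The forecaster expected C9-Cl4 to be stretched well beyond a normal bond. It expected O3-C9 to be long compared with a finished bond.

B: Now the calculation. What stands behind its numbers?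

A: Geometries and energies rest on a neural network potential named OrbMol v2. The zero is the complex of both partners, in gas-phase free energy (1 atm, 298 K, low modes treated after Grimme), where nothing else is named.

B: How high does the barrier come out?

A: The computation shows a barrier of 40.0 kcal/mol. The blind guess of 31.0 kcal/mol for the barrier proved 9.0 kcal/mol too low. The barrier rests on a single starting conformer.

B: What does the saddle point look like around C9?

A: The optimised structure has O3-C9-Cl4 at 177° at the saddle point. Charges and Wiberg bond orders are from GFN2-xTB. That same structure has an O3-C9 bond order of 0.59 at the saddle point, a C9-Cl4 bond order of 0.28 and an S1-O3 bond order of 1.44.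

B: Give me the breaking bond in lengths.

A: The reactant has C9-Cl4 measuring 1.79 Å at the reactant end, and the saddle point has a C9-Cl4 separation of 2.52 Å at the transition state. The forecast of 2.30 Å for C9-Cl4 ended up 0.22 Å too short.

B: And the forming bond?

A: The product has O3-C9 of length 1.46 Å at the end of the path, and the saddle point has an O3-C9 length of 1.72 Å at the transition state. The forecast of 1.90 Å for O3-C9 turned out 0.18 Å too long. The potential approximates ωB97M-V/def2-TZVPD.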